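Which bonds are made and broken in the step `C[C@H:5]1CC[O:9][C@H:8]1C>>C[CH2:5]CC[O+:9]=[C-:8]C`, and what stands at the reacting atoms? C5-H8 has to be made, C8-H8 and C5-C8 have to be broken, and O9-C8 rises to a double bond. What changes in this step is this: a carbon-hydrogen bond forms, a carbon-carbon bond breaks, a carbon-hydrogen bond breaks and a carbon-oxygen single bond becomes a double bond; the class of this step holds steps that start from one molecule, taken from two public data sets and computed anew, that share one pattern of such changes with it. Membership goes by the changing bonds and by which of them share an atom, not by what else the molecule bears; the largest member has 10 non-hydrogen atoms.

The reactant `C[C@@H:8]1[O:9]CC[C@@H:5]1C` is a saturated five-membered ring of four carbons and one oxygen, in which O9 is bonded to C8 and to a ring methylene group. C8 is the ring carbon next to the oxygen: it bears a methyl group and H8, and it is bonded to C5. C5 is the neighbouring ring carbon: it bears a methyl group and one hydrogen, and it is bonded to the other ring methylene group. The reactant has two stereocentres, C5 and C8. The product `C[C-:8]=[O+:9]CC[CH2:5]C` is an open chain, cut between the two carbons that bore the methyl groups. C5, now bearing the former H8 beside its other hydrogen, is a methylene group in a butyl chain on O9. C8 now bears its methyl group and the double bond to O9 and carries a formal negative charge; O9 carries a formal positive charge.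

B3LYP-D3(BJ)/def2-SVP for energies, geometries and harmonic frequencies alike, an ideal gas at 298.15 K and 1 atm; in this class one molecule passes through the saddle point, and barriers count from the minimum at the reactant end of the path. A Gibbs free energy of activation adds to the electronic barrier the changes in zero-point energy, thermal enthalpy and, times minus the temperature, entropy. For this step the calculation gives 85.4 kcal/mol in electronic energy and 80.3 kcal/mol in free energy: its correction is -5.1 kcal/mol. -0.5 kcal/mol is the entropy term by itself: translation and nearly all rotation of the single molecule carry through to the saddle point unchanged. The class is counted over 199 steps: their median correction is -4.2 kcal/mol, and four in five of them fall between -6.1 kcal/mol and -3.2 kcal/mol; the step told here lies inside that range. An estimate for a further step of the class: its electronic barrier with 4.2 kcal/mol taken off, give or take 1.9 kcal/mol; at least four counted steps in five bear that out. 85.4 kcal/mol less 4.2 kcal/mol leaves 81.2 kcal/mol; computed: 80.3 kcal/mol; the gap, 0.9 kcal/mol, lies inside the margin.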